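Two substituents mark this case, and both can be read directly off the drawings. In the azide `O=S(=O)(c1ccccc1)[N:2]=[N+:5]=[N-:8]`, N2 carries a sulfonyl group: the atom bonded to N2 is sulfur, which bears two doubly bonded oxygens and a phenyl ring. N2 is joined in turn to N5, which has the formal positive charge, and N5 is joined to N8, which has the formal negative charge. N5 and N8 bear no substituent. In the alkyne `FC(F)(F)[C:9]#[CH:4]`, the triple bond C4-C9 has two different ends. C4 bears one hydrogen, while C9 bears the trifluoromethyl group, whose own carbon carries three fluorines and has no label. On the right of the arrow stands `O=S(=O)(c1ccccc1)[n:2]1[n:5][n:8][c:9](C(F)(F)F)[cH:4]1`, a five-membered ring made up of N2, N5, N8, C9 and C4.

The step drawn here, read from left to right, is a 1,3-dipolar cycloaddition of an azide to an alkyne.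

Following the labels from left to right, two bonds form. N2-C4 forms between the nitrogen that bears the sulfonyl group and the alkyne carbon that bears hydrogen. N8-C9 forms between the negatively charged end of the azide and the alkyne carbon that bears the trifluoromethyl group. These two new bonds close the ring. No bond is drawn as breaking: the three nitrogens remain linked in one chain, and C4 remains bonded to C9. C4-C9, drawn triple in the alkyne, stands in the product as a bond of the ring. The formal charges of the azide are absent from the product as drawn, where no ring atom carries one. The drawings fix the two ends of the step and say nothing of the structures between them. In the product, the sulfonyl group stays on N2 and the trifluoromethyl group stays on C9, with C4 and its hydrogen standing between those two atoms in the ring.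

Counted from the complex of the two partners, the energies are electronic, at B3LYP-D3(BJ)/def2-SVP in the gas phase; how far a bond has come is measured by the share made of its change in Wiberg bond order from end to end of the path. 19.6 kcal/mol up to the saddle point, -64.4 kcal/mol from end to end of the path. The saddle point in numbers: N2-C4 2.12 Å (bond order 0.31) and N8-C9 2.23 Å (bond order 0.28). At the saddle point the two forming bonds have come 23% of their way on the mean; its class, 204 steps computed alike, has a median of 22%, with eight of ten from 21% to 24%: this step lies at the upper edge of that span, within a point of its end. Cut in two at their median reaction energy, -66.6 kcal/mol, these steps stand so: the more downhill half has its saddle points at a median of 21%, the other half at 22%: within a point of each other: in this class the two halves do not part; this step is of the less downhill half. Three classes computed alike, in the order of their median reaction energies, each with that median and with the median of how far the bonds have come at its saddle points: this step's class, 204 steps: -66.6 kcal/mol, 22%; a 1,3-dipolar cycloaddition of a diazo compound to an imine, 66 steps: -14.9 kcal/mol, 37%; a loss of dihydrogen from a five-membered ring (a 1,4-elimination across the ring), 189 steps: +10.5 kcal/mol, 47%. A next step of this step's class has 2 points to allow for around the class's median: eight of ten or more of its steps keep within that.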